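Start with what the forecaster could see, and what it could not. It saw the two drawn structures, `[CH2:7]=[C:6](C)/[C:4](C)=[N:2]/O` on the left and `CC1=C(C)N(O)C1` on the right, the list of bonds that change, and the method to be used. It saw none of the numbers.

What do the drawings say? Follow the chain with me. C7 is a terminal methylene carbon, joined by a double bond to C6. C6 carries a methyl group and is joined to C4, which carries the other methyl group. C4 is joined by a double bond to N2, and N2 bears a hydroxyl group. In the product C7-N2 forms, so a ring of four atoms closes. C6-C7 drops to a single bond, C4-C6 rises to a double bond, and C4-N2 drops to a single bond. Four atoms, four electrons, one ring.

How did the forecaster get from there to its guesses? The forecaster reasoned that this is an electrocyclic closure of a four-atom chain with nitrogen at one end. It expected the small ring with its internal double bond to cost energy, and it expected the conjugation of the chain to be given up as well. The forecaster argued that the chain would have to bend the two ends toward each other ahead of any bonding between them. It thought that the hydroxyl group would make the lone pair on nitrogen less available. The barrier should therefore be like that of a diene closing to a cyclobutene, in the forecaster's view. On the length, the forecaster reasoned that a nitrogen end reaches a shorter way than a carbon end would, so the forming bond should be somewhat shorter than in the all-carbon case. On the position, the forecaster concluded that a step costing energy should have a late transition state, one that would look like the ring.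

Now to the calculation, geometry first. How close are the two ends at the saddle point? The calculation gives C7-N2 at 1.99 Å at the transition state, and the closed ring has C7-N2 at 1.51 Å at the product end of the path. The saddle point has a single imaginary frequency of 475i cm-1, and along the path the bonds change in one stage.

How far have the bonds got? A word on the measure: the bond orders are of Wiberg's kind, in the IAO basis and the charges are IAO charges, at B3LYP-D3(BJ)/def2-SVP. The calculation gives C7-N2 with a bond order of 0.59 at the transition state, and C7-N2 has made 58% of its change in bond order. Around the rest of the ring it finds C6-C7 with a bond order of 1.30, C4-C6 with a bond order of 1.47 and C4-N2 with a bond order of 1.32.

And the energies? The convention comes before them: barriers are counted from the minimum at the reactant end of the path; unless something else is named they are given in electronic energy, in the gas phase, at ωB97M-V/def2-TZVP//B3LYP-D3(BJ)/def2-SVP. The calculation gives a barrier of 41.8 kcal/mol in electronic energy above the minimum at the reactant end of the path at ωB97M-V/def2-TZVP//B3LYP-D3(BJ)/def2-SVP in the gas phase. For the ring against the open chain it gives a reaction energy of 18.5 kcal/mol in electronic energy between the minima at the two ends of the path at ωB97M-V/def2-TZVP//B3LYP-D3(BJ)/def2-SVP in the gas phase.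

You can now go through the items one by one. On the length of the forming bond: the blind forecast of 2.05 Å for C7-N2 at the transition state came out 0.06 Å too long, which counts as a hit. On the place of the saddle point along the path: the blind forecast that the transition state would be late does not hold: the saddle point is central. On the height of the barrier: the blind forecast of 45.0 kcal/mol for the barrier in electronic energy above the minimum at the reactant end of the path at ωB97M-V/def2-TZVP//B3LYP-D3(BJ)/def2-SVP in the gas phase came out 3.2 kcal/mol too high.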